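`CC(C)(C)[n:1]1[n:2][n:4][c:7](C(F)(F)F)[n:3]1`

Notes to self on this one. The tert-butyl group sits on N1 and the trifluoromethyl group sits on C7. The five-membered ring runs N1, N2, N4, C7, N3 and back to N1, so N3 lies between the two substituted atoms, while N2 and N4 carry no group. The step as drawn: `CC(C)(C)[n:1]1[n:2][n:4][c:7](C(F)(F)F)[n:3]1>>CC(C)(C)[N-:1][N+:3]#[C:7]C(F)(F)F.[N:2]#[N:4]`. As drawn, from left to right, this step is a loss of dinitrogen from a 2,5-disubstituted tetrazole to a nitrile imine. Two bonds break, C7-N4 and N1-N2, and N2 leaves with N4 as dinitrogen.

Now what one would expect from these structures alone. The forecaster reasoned that the barrier would have to pay for giving up the ring before the triple bonds are developed. It expected the trifluoromethyl group on C7 to add slightly to that cost. It also expected the tert-butyl group on N1 to give a little of it back as the ring opens. The forecaster judged N1-N2 to be weaker than C7-N4. It expected lone-pair repulsion across N1-N2 to help that bond stretch. N1-N2 should therefore lengthen first, with C7-N4 following as the dinitrogen unit swings away. The forecaster reasoned that the release of dinitrogen would pay back only after the climb. The transition state should then sit past the midpoint, so it should be late. The forecaster assumed that no intermediate would intervene. The path should then run in one stage.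

On to the calculation. From here on, unless the sentence names something else, read every energy as electronic energy at B3LYP-D3(BJ)/def2-SVP in the gas phase and every barrier as measured from the minimum at the reactant end of the path. Also, by bond order is meant the Wiberg bond order in the IAO basis, by charge the IAO charge.

The bonds to look at on the climb are C7-N4 and N1-N2: at 26% of the stretch of the path in which the bonds change, the electronic energy at B3LYP-D3(BJ)/def2-SVP in the gas phase is 30.1 kcal/mol above the minimum at the reactant end of the path, with C7-N4 at 1.38 Å (bond order 1.18), N1-N2 at 1.88 Å (0.69).

Do these two bonds change together or one after the other? The blind forecast that N1-N2 would change before C7-N4 along the path holds: along the path C7-N4 lags behind N1-N2. In the calculation, N1-N2 reaches half of its change at 28% of the stretch of the path in which the bonds change, and C7-N4 reaches half of its change at 59% of that stretch.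

Where does the transition state lie? The transition state comes at 65% of that stretch. As for how far the breaking bonds have come by then, the blind forecast that the transition state would be late holds: at the transition state the two breaking bonds stand, on average, at 71% of their change in bond order; under 40% counts as early and over 60% as late, so it is late; the per cent of the stretch measures something else, the place on the way.

How high is the top? The calculation puts it at a barrier of 52.3 kcal/mol in electronic energy above the minimum at the reactant end of the path at ωB97M-V/def2-TZVP//B3LYP-D3(BJ)/def2-SVP in the gas phase. On the path itself the top stands at a barrier of 44.8 kcal/mol in electronic energy above the minimum at the reactant end of the path at B3LYP-D3(BJ)/def2-SVP in the gas phase. The blind forecast of 38.0 kcal/mol for the barrier in electronic energy above the minimum at the reactant end of the path at B3LYP-D3(BJ)/def2-SVP in the gas phase turned out 6.8 kcal/mol too low.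

The blind forecast that the path would run in one stage does not hold: the path runs in two stages through a single transition state, with no minimum between them.

Back to C7-N4 and N1-N2, this time at the saddle point: at 65% of the stretch of the path in which the bonds change, the electronic energy at B3LYP-D3(BJ)/def2-SVP in the gas phase is 44.8 kcal/mol above the minimum at the reactant end of the path, with C7-N4 at 1.79 Å (bond order 0.52), N1-N2 at 2.28 Å (0.27).

The path goes on beyond the point at 65% of that stretch: the energy there is still 22.0 kcal/mol above the minimum at the product end of the path. The calculation gives a reaction energy that comes to 22.8 kcal/mol in electronic energy between the minima at the two ends of the path at B3LYP-D3(BJ)/def2-SVP in the gas phase.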